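Note to self, on which way round this cycloaddition closes. Start with what is drawn. The first molecule is `Fc1cccc([C:6]#[N+:2][O-:1])c1`: C6 carries the fluorophenyl ring and is triple-bonded to N2, N2 has a formal plus charge, and O1, bonded to N2, has the formal minus. The second molecule is `C[C:8]#[C:5]CO`: C8 and C5 share the triple bond, C8 carries a methyl group, and C5 carries a hydroxymethyl group. The two atoms of the first molecule that take new bonds are C6 and O1, and each has to land on one alkyne carbon. The alkyne has two different substituents, so there are two ways to line the molecules up.

Path 1 is `Fc1cccc([C:6]#[N+:2][O-:1])c1.C[C:8]#[C:5]CO>>C[c:8]1[c:6](-c2cccc(F)c2)[n:2][o:1][c:5]1CO`. Here C6-C8 forms and O1-C5 forms: the methyl-bearing carbon ends up bonded to the aryl-bearing carbon, and the hydroxymethyl-bearing carbon ends up on the ring oxygen. Path 2 is `Fc1cccc([C:6]#[N+:2][O-:1])c1.C[C:8]#[C:5]CO>>C[c:8]1[o:1][n:2][c:6](-c2cccc(F)c2)[c:5]1CO`. Here C6-C5 forms and O1-C8 forms, and the two substituents have swapped places. Two bonds form on each path, and none breaks as drawn. Each product is a five-membered ring with its oxygen and nitrogen next to each other.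

The forecaster reasoned that O1 would be the slimmer end of the first molecule and that the larger hydroxymethyl group would go to that end. It argued that C5 would be the slightly more electron-poor alkyne carbon and that O1 should prefer it, but that premise is probably mistaken, as C8 is likely the more electron-poor of the two. The forecaster expected that the hydroxyl hydrogen would reach toward O1 during the approach when C5 is the carbon bonding to O1, and it judged this contact the most decisive of the three effects. It expected nothing comparable with O1 approaching C8. The forecaster expected that path 1 would have the lower barrier, and it guessed a size for the gap.

Unless something else is named, barriers are counted from the separated molecules and given in electronic energy, in the gas phase, at ωB97M-V/def2-TZVP//B3LYP-D3(BJ)/def2-SVP. On the order of the two barriers, the blind forecast that path 1 would have the lower barrier holds: the barrier in electronic energy above the separated molecules at ωB97M-V/def2-TZVP//B3LYP-D3(BJ)/def2-SVP in the gas phase on path 2, 15.0 kcal/mol, is higher than that on path 1, 13.7 kcal/mol. The blind forecast of 2.0 kcal/mol for the gap by which path 1 would lie below the other, both barriers taken in electronic energy above the separated molecules at ωB97M-V/def2-TZVP//B3LYP-D3(BJ)/def2-SVP in the gas phase, came out 0.7 kcal/mol too large, which counts as a hit.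

Stated for the paths themselves, path 1 is favoured over path 2, of the paths computed. In the calculation, the barrier in electronic energy above the separated molecules at ωB97M-V/def2-TZVP//B3LYP-D3(BJ)/def2-SVP in the gas phase of path 2 lies 1.3 kcal/mol above that of path 1.

Next, the saddle points. On each path the reacting atoms form a ring of five atoms: C6, N2, O1, C8 and C5. The charges are IAO charges and the bond orders are of Wiberg's kind, in the IAO basis, at B3LYP-D3(BJ)/def2-SVP. For where the saddle points stand along the paths, the transition state is early in both paths. One figure per path covers its two forming bonds, and the optimised structures show a synchronicity of 0.84 at the transition state of path 1 and a synchronicity of 0.89 at the transition state of path 2. The two paths are about the same in the mean share of their change in bond order that the two forming bonds have made and the charge on C6, all at the transition state.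

The next thing to compare is the charge on O1 and on the alkyne carbons. Read each set in this sequence: O1, then the alkyne carbon meeting C6, then the alkyne carbon meeting O1. Path 1 shows -0.34 e on O1 at the transition state of path 1, -0.07 e on C8 and -0.02 e on C5. Path 2 shows -0.32 e on O1 at the transition state of path 2, -0.12 e on C5 and 0.01 e on C8.

Now the far end of each path, the two products. The reaction energy in electronic energy between the separate, relaxed molecules of the two sides at ωB97M-V/def2-TZVP//B3LYP-D3(BJ)/def2-SVP in the gas phase on path 1, -82.9 kcal/mol, is higher than that on path 2, -86.2 kcal/mol.

Last, the barriers from the geometry calculations themselves: the barrier in electronic energy above the separated molecules at B3LYP-D3(BJ)/def2-SVP in the gas phase on path 2, 11.3 kcal/mol, is higher than that on path 1, 9.0 kcal/mol.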